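`FC(F)(F)[C:8]#[N+:3][O-:5].COC[CH:6]=[CH2:4]`

How does the barrier of this cycloaddition change when the group on C8 is swapped, and what else goes along with it?

Let us read the drawing before reaching for any number. Take the trifluoromethyl member as our model: `FC(F)(F)[C:8]#[N+:3][O-:5].COC[CH:6]=[CH2:4]>>COC[C@H:6]1[C:8](C(F)(F)F)=[N:3][O:5][CH2:4]1`. On one side stands the nitrile oxide `[O-:5][N+:3]#[C:8]C(F)(F)F`, a chain of C8, N3 and O5 with the varied group sitting directly on C8, the carbon end of the dipole. On the other side stands the alkene `[CH2:4]=[CH:6]COC`. Its C4 is a bare methylene end, and its C6 carries a methoxymethyl group. All five members share this alkene, so the only thing that differs is the group on C8.

Now look at what the reaction has to do. Two bonds form in every member, C8-C6 and O5-C4. The reacting atoms C8, N3, O5, C4 and C6 make up a ring of five atoms at the transition state. C6-C4 drops to a single bond. C8-N3 is drawn as a triple bond in the reactant and as a double bond in the product.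

Next, set the five dipoles side by side. Besides the trifluoromethyl compound there are the cyclopropyl member `[O-:5][N+:3]#[C:8]C1CC1`, the isopropyl member `CC(C)[C:8]#[N+:3][O-:5]`, the chloro member `[O-:5][N+:3]#[C:8]Cl` and the vinyl member `C=C[C:8]#[N+:3][O-:5]`. Four of them join C8 to a carbon atom, and the chloro member joins it to chlorine. Among the four, the trifluoromethyl member puts a carbon with three fluorines on C8, the isopropyl member a carbon with two methyl groups, the cyclopropyl member a three-membered ring, and the vinyl member a carbon-carbon double bond. You can therefore sort them into two groups: the chloro and trifluoromethyl members bring halogen atoms to that position, while the other three groups hold carbon and hydrogen alone.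

What would one guess from these drawings alone? The forecaster reasoned that the reaction would be governed mainly by how readily the dipole accepted electron density and by what its bending would cost. The forecaster expected that electron-withdrawing groups on C8 would lower the empty orbitals of the dipole and make its bending cheaper, and that such groups would lower the barrier. The forecaster judged that the trifluoromethyl group would give the lowest barrier as the strongest inductive acceptor with no competing donation. The chloro group should sit just above it, since its lone pairs would push back somewhat into the dipole. The forecaster thought that the vinyl group would land in the middle, since its conjugation would lower the acceptor orbital but would be partly given up as C8 bent. The cyclopropyl group should give a moderately higher barrier as a weak donor through its bent bonds. The forecaster expected that the isopropyl group would give the highest barrier, as a plain alkyl donor that would also take up the most room at C8.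

Before any number, a word on the convention: energies are given in electronic energy at ωB97M-V/def2-TZVP//B3LYP-D3(BJ)/def2-SVP in the gas phase, unless something else is named, and a barrier is counted from the separated molecules.

The blind forecast that the barriers would rise in the order the trifluoromethyl member, the chloro member, the vinyl member, the cyclopropyl member and the isopropyl member does not hold: in rising order of the barrier in electronic energy above the separated molecules at ωB97M-V/def2-TZVP//B3LYP-D3(BJ)/def2-SVP in the gas phase: the chloro member, 9.4 kcal/mol, and the trifluoromethyl member, 10.2 kcal/mol, about the same; the isopropyl member, 12.6 kcal/mol; the cyclopropyl member, 13.8 kcal/mol, and the vinyl member, 13.9 kcal/mol, about the same.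

Across the series the calculation gives a range of 4.5 kcal/mol between the lowest and the highest value of the barrier in electronic energy above the separated molecules at ωB97M-V/def2-TZVP//B3LYP-D3(BJ)/def2-SVP in the gas phase in the series. Its counterpart from the geometry level is a range of 4.5 kcal/mol between the lowest and the highest value of the barrier in electronic energy above the separated molecules at B3LYP-D3(BJ)/def2-SVP in the gas phase in the series.

With the barriers in place, we can look for a quantity that goes with them, one at a time. Begin with the energy of the whole reaction, from the separate reactants to the product. In rising order of the reaction energy in electronic energy between the separate, relaxed molecules of the two sides at ωB97M-V/def2-TZVP//B3LYP-D3(BJ)/def2-SVP in the gas phase: the chloro member, -61.3 kcal/mol; the trifluoromethyl member, -57.2 kcal/mol; the vinyl member, -51.2 kcal/mol; the cyclopropyl member, -49.6 kcal/mol, and the isopropyl member, -49.1 kcal/mol, about the same.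

Does the reaction energy go along with the barrier here?

Among the five members, in six of the seven pairs that differ in both, the lower barrier in electronic energy above the separated molecules at ωB97M-V/def2-TZVP//B3LYP-D3(BJ)/def2-SVP in the gas phase goes with the lower reaction energy between the separate, relaxed molecules of the two sides, in the other one with the higher; in one further pair the barrier differs though the reaction energy does not.

Now to the transition states themselves, with one convention for what comes next: bond orders are Wiberg bond orders in the IAO basis and charges are IAO charges, at B3LYP-D3(BJ)/def2-SVP. The transition state is early in all five members.

How long are the two forming bonds at that point? Take C8-C6. In rising order of the length of C8-C6 at the transition state: the isopropyl member, 2.21 Å, and the trifluoromethyl member, 2.22 Å, and the vinyl member, 2.22 Å, and the cyclopropyl member, 2.23 Å, about the same; the chloro member, 2.30 Å. Then take O5-C4. In rising order of the length of O5-C4 at the transition state: the isopropyl member, 2.26 Å, and the cyclopropyl member, 2.27 Å, and the vinyl member, 2.28 Å, about the same; the chloro member, 2.34 Å, and the trifluoromethyl member, 2.34 Å, about the same.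

Does the O5-C4 distance go along with the barrier?

Among the five members, in every pair that differs in both, the lower barrier in electronic energy above the separated molecules at ωB97M-V/def2-TZVP//B3LYP-D3(BJ)/def2-SVP in the gas phase goes with the longer O5-C4 distance at the transition state; in two further pairs the barrier differs though that distance does not.

The charges at the transition state come next. At the oxygen end of the dipole the calculation finds O5 with a charge of -0.28 e at the transition state of the trifluoromethyl member, O5 with a charge of -0.32 e at the transition state of the isopropyl member and O5 with a charge of -0.30 e at the transition state of the chloro member. What about C8, the atom that carries the varied group? In rising order of the charge on C8 at the transition state: the chloro member, -0.06 e, and the trifluoromethyl member, -0.04 e, about the same; the cyclopropyl member, 0.03 e, and the isopropyl member, 0.03 e, and the vinyl member, 0.04 e, about the same.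

Does the charge on C8 go along with the barrier?

Among the five members, in every pair that differs in both, the lower barrier in electronic energy above the separated molecules at ωB97M-V/def2-TZVP//B3LYP-D3(BJ)/def2-SVP in the gas phase goes with the more negative charge on C8 at the transition state; in two further pairs the barrier differs though that charge does not.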